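I start with what is drawn. The diene partner is `Br[c:3]1[cH:5][cH:2]o[cH:4]1`, a five-membered ring with one ring oxygen. C2 and C4 are the two carbons next to that oxygen. C3 carries the bromine. C4 is bonded to C3, and C2 is bonded to C5, which carries only hydrogen. The other partner is `C[N:9]=[O:1]`, a nitrogen-oxygen double bond with a methyl group on N9.

Now the fork. In every path a ring of six reacting atoms stands at the transition state, and two bonds form. In the meta paths C4-N9 forms and C2-O1 forms. I write one of them out: `Br[c:3]1[cH:5][cH:2]o[cH:4]1.C[N:9]=[O:1]>>C[N:9]1[C@H:4]2O[C@H:2]([CH:5]=[C:3]2Br)[O:1]1`. In the para paths the partner is turned round: C2-N9 forms and C4-O1 forms, giving `CN1O[C@H]2O[C@@H]1C=C2Br`. Each regiochemistry comes in an endo and an exo version. That makes four paths: endo meta, endo para, exo para, exo meta.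

Which should come out where? The forecaster reasoned that the bromine would do little to set C4 apart from C2 as a nucleophilic site. It reasoned that in the meta paths the nitrogen and its methyl group would have to bond right beside the bromine. In the para paths the nitrogen would go to C2, and only the small oxygen would approach the carbon beside the bromine. The forecaster judged that both para paths would therefore have smaller barriers than both meta paths. Within each regiochemistry the forecaster expected that endo would edge out exo, and that this gap would be the smaller of the two.

Before any energy I fix the convention: energies are given in electronic energy at ωB97M-V/def2-TZVP//B3LYP-D3(BJ)/def2-SVP in the gas phase, unless something else is named, and a barrier is counted from the separated molecules. On the ranking, the blind forecast that the barriers would rise in the order the endo para path, the exo para path, the endo meta path and the exo meta path does not hold: in rising order of the barrier in electronic energy above the separated molecules at ωB97M-V/def2-TZVP//B3LYP-D3(BJ)/def2-SVP in the gas phase: the endo meta path, 18.5 kcal/mol; the endo para path, 19.7 kcal/mol; the exo meta path, 22.4 kcal/mol, and the exo para path, 22.4 kcal/mol, about the same.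

I commit to the verdict next. The endo meta path is favoured over the endo para path, of the paths computed. For the gap between these two, the barrier in electronic energy above the separated molecules at ωB97M-V/def2-TZVP//B3LYP-D3(BJ)/def2-SVP in the gas phase of the endo meta path lies 1.2 kcal/mol below that of the endo para path. Across the four paths the calculation gives a range of 3.9 kcal/mol between the lowest and the highest value of the barrier in electronic energy above the separated molecules at ωB97M-V/def2-TZVP//B3LYP-D3(BJ)/def2-SVP in the gas phase in the series.

Do the reaction energies tell the paths apart? I check them side by side, in rising order of the reaction energy in electronic energy between the separate, relaxed molecules of the two sides at ωB97M-V/def2-TZVP//B3LYP-D3(BJ)/def2-SVP in the gas phase: the endo para path, -8.5 kcal/mol, and the exo para path, -8.5 kcal/mol, and the endo meta path, -8.4 kcal/mol, and the exo meta path, -8.4 kcal/mol, about the same.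

Then I look at the transition states themselves. How far have the new bonds come? One note beforehand: bond orders are Wiberg bond orders in the IAO basis, at B3LYP-D3(BJ)/def2-SVP. As to position, the transition state is central in all four paths.

I take the endo meta path. C4-N9 has covered 76% of the way to its product bond order at the transition state of the endo meta path, and C2-O1 has covered 38% of the way to its product bond order. At the transition state of the endo meta path, C2-O1 is less advanced than C4-N9. This saddle point has a synchronicity of 0.66 at the transition state of the endo meta path.

Now the endo para path. C2-N9 has covered 73% of the way to its product bond order at the transition state of the endo para path, and C4-O1 has covered 39% of the way to its product bond order. At the transition state of the endo para path, C4-O1 is less advanced than C2-N9. Here I find a synchronicity of 0.70 at the transition state of the endo para path.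

The exo para path comes next. C2-N9 has covered 66% of the way to its product bond order at the transition state of the exo para path, and C4-O1 has covered 36% of the way to its product bond order. At the transition state of the exo para path, C2-N9 is further along than C4-O1. Its saddle point shows a synchronicity of 0.70 at the transition state of the exo para path.

Then the exo meta path. C4-N9 has covered 71% of the way to its product bond order at the transition state of the exo meta path, and C2-O1 has covered 32% of the way to its product bond order. At the transition state of the exo meta path, C4-N9 is further along than C2-O1. The computed structure comes with a synchronicity of 0.62 at the transition state of the exo meta path.

One more check: the barriers at the level of the geometries. The endo meta path has a 12.4 kcal/mol barrier in electronic energy above the separated molecules at B3LYP-D3(BJ)/def2-SVP in the gas phase on the endo meta path. The endo para path has a 14.4 kcal/mol barrier in electronic energy above the separated molecules at B3LYP-D3(BJ)/def2-SVP in the gas phase on the endo para path. The exo para path comes to a 16.0 kcal/mol barrier in electronic energy above the separated molecules at B3LYP-D3(BJ)/def2-SVP in the gas phase on the exo para path. The exo meta path shows a 14.7 kcal/mol barrier in electronic energy above the separated molecules at B3LYP-D3(BJ)/def2-SVP in the gas phase on the exo meta path.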